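A furan ring with chlorine on a carbon next to the ring oxygen meets an aldehyde whose carbonyl carbon carries a cyclopropyl ring: `Cl[c:8]1o[cH:9][cH:4][cH:1]1.C1CC1[CH:7]=[O:5]>>Cl[C@@:8]12O[C@@H:9]([CH:4]=[CH:1]1)[O:5][C@H:7]2C1CC1`. Two bonds form, C8-C7 and C9-O5, and the product is a bicyclic acetal that keeps the chlorine and the cyclopropyl group. By name, partner A is `Cl[c:8]1[cH:1][cH:4][cH:9]o1`, which bears C1, C4, C8 and C9, and partner B is `[O:5]=[CH:7]C1CC1`, which bears O5 and C7. In the calculation, where the path begins, the two partners lie side by side in one complex.

The IAO charges on the labelled atoms, at B3LYP-D3(BJ)/def2-SVP, in e, each at the reactant end of the path, at the transition state and at the product end: C8 0.12, 0.13, 0.19; C1 -0.22, -0.14, -0.15; C4 -0.19, -0.17, -0.16; C9 0.03, 0.18, 0.26; C7 0.26, 0.14, 0.08; O5 -0.39, -0.47, -0.41. C7 is the carbonyl carbon of the aldehyde, joined to the cyclopropyl ring, and among the labelled atoms C7 has become more negative by 0.12 e on the way to the transition state, more than any other. C9 is the unsubstituted furan carbon beside the ring oxygen, the one that bonds to the carbonyl oxygen O5, and on the way to the transition state C9 has become more positive by 0.15 e: the largest such shift among the labelled atoms. For the chlorofuran taken whole, partner A as a whole bears a net charge of +0.23 e at the transition state: it has given up that much negative charge to the other partner.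

The Wiberg bond orders (IAO basis, at B3LYP-D3(BJ)/def2-SVP) of the bonds that change, again at the reactant end of the path, the transition state and the product end: C8-C7 0.01, 0.54, 0.92; C9-O5 0.01, 0.40, 0.91; C1-C4 1.25, 1.61, 1.90; C8-C1 1.58, 1.19, 0.99; C4-C9 1.65, 1.23, 0.98; C7-O5 1.88, 1.34, 0.94. The reacting atoms form a ring of six atoms at the endo transition state, with C8, the chlorine-bearing carbon, at one of its junctions. C8-C7 makes up 60% of the stretching of the two forming bonds in the transition state's imaginary mode (565i cm-1): the largest share. The Wiberg orders of an atom's own changing bonds, summed at the reactant end of the path, then at the transition state, then at the product end: C7 (C8-C7 and C7-O5): 1.89, 1.88, 1.86, with less than 0.10 between the three; C9 (C9-O5 and C4-C9): 1.66, 1.63, 1.89, with a value at the transition state that is neither its lowest nor its highest by as much as 0.10. For the approach of the aldehyde carbonyl group to the furan ring the computed result is a barrier of 26.8 kcal/mol in electronic energy above the separated molecules at ωB97M-V/def2-TZVP//B3LYP-D3(BJ)/def2-SVP in the gas phase.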